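Which bonds have to be made and broken? Read them off the labelled atoms of `O=[C:9]=[CH:5]Cl.CC(C)[CH:6]=[C:2]=O>>CC(C)[C@H:6]1[C:9](=O)[C@H:5](Cl)[C:2]1=O`. The step drawn here, read from left to right, is a [2+2] cycloaddition of two ketenes to a cyclobutane-1,3-dione. On the left of the arrow you have chloroketene, where C9 carries the oxygen and stands double-bonded to C5, and C5 carries a chlorine and a hydrogen. Beside it you have isopropylketene, where C2 carries the oxygen and stands double-bonded to C6, and C6 carries an isopropyl group and a hydrogen. What has to be made? C5-C2 forms, joining the chlorine-bearing carbon to the central carbon of the other ketene, and C9-C6 forms, joining the central carbon of chloroketene to the isopropyl-bearing carbon. What has to give way? C5-C9 drops to a single bond, and C6-C2 drops to a single bond. Now look at the product: C2, C6, C9 and C5 stand in a four-membered ring, with the carbonyl carbons C2 and C9 across the ring from each other. C5 and C6 each have a hydrogen and are drawn with a defined configuration. The barriers told here are electronic energies, all at B3LYP-D3(BJ)/def2-SVP; each barrier stands above the separated molecules; the structures are the gas-phase ones throughout, and a solvent model is laid on them in single-point calculations. This step's barrier is 17.3 kcal/mol in the gas phase and 15.1 kcal/mol in a conductor-like polarizable continuum model of toluene, and the shift is -2.2 kcal/mol. Taking the 51 counted steps of the class together, this change of medium moves the barrier by -2.5 kcal/mol in the median; -3.5 kcal/mol to -1.7 kcal/mol covers eight of ten steps; this step, itself not counted, lies within that span. Where a further step of this class comes in, its barrier in the gas phase less 2.5 kcal/mol stands for the one in the conductor-like model of toluene, the margin being 1.0 kcal/mol (so far does the span reach from its median); the margin tells how well the one medium's barrier can stand in for the other's, nothing on the continuum model's accuracy. Worked through for this step, 17.3 kcal/mol less 2.5 kcal/mol equals 14.8 kcal/mol, beside 15.1 kcal/mol computed in the conductor-like model of toluene, and that leaves 0.3 kcal/mol, inside the margin; with nothing taken off the gap would be 2.2 kcal/mol.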